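On the reactant side stand a nitrile oxide that carries an ethyl group and a five-membered ring ketone with a bromine on its double bond, next to the carbonyl group. The whole change as drawn is `CC[C:8]#[N+:6][O-:4].O=C1CC[CH:7]=[C:2]1Br>>CC[C:8]1=[N:6][O:4][C@@:2]2(Br)C(=O)CC[C@@H:7]12`. Two bonds form, C8-C7 and O4-C2, and they close a new five-membered ring fused to the ring of the ketone. In the calculation, at the reactant end of the path the two partners lie side by side in one complex.

Reactant end of the path, transition state, product end: in that order, the Wiberg orders (IAO basis, at B3LYP-D3(BJ)/def2-SVP) of the bonds that change: C8-C7 0.00, 0.36, 0.98; O4-C2 0.00, 0.16, 0.97; C8-N6 2.34, 2.07, 1.83; C7-C2 1.77, 1.50, 0.98; N6-O4 1.41, 1.43, 1.00.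

C8 is the nitrile oxide carbon next to the ethyl group, and C7 is the alkene carbon that bears a hydrogen; O4 is the terminal oxygen, and C2 is the alkene carbon that holds the bromine and sits beside the carbonyl group. For these two new bonds the computed orders show that among the bonds that form or break the one furthest along at the transition state is C8-C7, which forms, at 36% of its change in bond order; the one least far along is O4-C2, which forms, at 17%.

The IAO charges on the labelled atoms, at B3LYP-D3(BJ)/def2-SVP, in e, again at the reactant end of the path, the transition state and the product end: C8 0.01, 0.03, 0.13; N6 0.28, 0.20, -0.10; O4 -0.41, -0.30, -0.25; C7 -0.07, -0.13, -0.15; C2 -0.14, -0.12, 0.11.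

O4 is drawn with the formal negative charge of the nitrile oxide and has N6 as its only neighbour at the start. According to the computed charges, on the way to the transition state O4 has become more positive by 0.11 e: the largest such shift among the labelled atoms. Of the whole shift in charge on the labelled atoms the larger part lies after the transition state. Between the nitrile oxide and the bromo ketone as whole molecules, neither partner's net charge reaches 0.05 e at the transition state. Added up over the changing bonds that end at one atom, the Wiberg orders at the reactant end of the path, at the transition state and at the product end come to: O4 (O4-C2 and N6-O4): 1.41, 1.59, 1.97, at the transition state neither lowest nor highest by as much as 0.10.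

For the closing of the ring through C8-C7 and O4-C2 the calculation gives a barrier of 14.3 kcal/mol in electronic energy above the separated molecules at ωB97M-V/def2-TZVP//B3LYP-D3(BJ)/def2-SVP in the gas phase.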